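`[CoH:3]<-1(<-[C-]#[O+])(<-[CH2:4]=[CH:5]1COC(c1nccnc1)=O)(<-[P:6](C)(C)c1ccccc1)<-[C-:1]#[O+]`

The pyrazine ester group stays untouched on both sides of this step, tied through a methylene group to C5, and P6 and C1 remain bonded to Co3 in both structures. The step reads as follows: `[CoH:3]<-1(<-[C-]#[O+])(<-[CH2:4]=[CH:5]1COC(c1nccnc1)=O)(<-[P:6](C)(C)c1ccccc1)<-[C-:1]#[O+]>>[Co:3](<-[C-]#[O+])(<-[P:6](c1ccccc1)(C)C)(<-[C-:1]#[O+])[C@H:5](COC(c1nccnc1)=O)[CH3:4]`. In kind, the step is an insertion of an alkene into a cobalt-hydrogen bond that gives the branched alkyl. On the left of the drawing, C4 and C5 form the alkene held side-on by Co3, and H3 sits on the metal as a hydride. In the starting complex Co3 holds dimethylphenylphosphine and two carbon monoxide ligands. On the right, Co3 carries C5 as an alkyl carbon, and C4 has become a methyl group on C5. C4-H3 forms, and Co3-H3 and Co3-C4 pass into an agostic contact. The origin of the energies and coordinates is OrbMol v2, which is a neural network potential; OrbMol v2 imitates ωB97M-V/def2-TZVPD, and a small network trained at that level on similar steps corrected geometries and energies alike. The drawing leaves several matters open. Is the alkene in place for the hydride transfer before the step begins? At the start the alkene is already lined up with the bond from Co3 to H3. How are the ligands arranged around Co3? On Co3, P6 starts opposite H3, and at the end it still stands opposite H3. One arrangement of the ligands was computed. Does the metal let go of the new methyl group at the finish? It is not drawn, but at the end H3 and C4 are still held by Co3, an agostic contact. Which spin state applies? All three points were computed as singlets. The lengths follow the moving hydrogen first. At the top C4-H3 is 1.64 Å, at the finish 1.21 Å, and at the top Co3-H3 reads 1.49 Å; it is 1.48 Å at the outset and 1.64 Å at the finish. Co3-C4 is 2.14 Å at the outset, 2.11 Å at the top and 2.14 Å at the finish. Along the former alkene, C5-C4 goes from 1.37 Å at the outset to 1.40 Å at the top and to 1.47 Å at the finish. The alkyl bond takes shape at C5: Co3-C5 is 2.08 Å at the top and 1.98 Å at the finish. Among the ligands that stay on the metal, Co3-P6 stands at 2.17 Å at the top, against 2.20 Å at the outset and 2.13 Å at the finish, and Co3-C1 goes from 1.76 Å at the outset to 1.78 Å at the top and to 1.81 Å at the finish. Gas-phase electronic energy is meant, measured from the starting form. The forward direction has an activation barrier of 2.2 kcal/mol. The barrier comes from a single initial conformer. The end lies 2.3 kcal/mol below the start, and the end complex faces a barrier of 4.5 kcal/mol for the way back. One barrier of the step, forward or back, lies near the method's error. Electronic energies include no zero-point energy, and a hydrogen moves in this step. No other reactive group of the molecule was examined. This is a single step of the cycle, from a complex taken as already formed. The calculation did not choose which carbon ends on cobalt; the drawing set it.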